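The reaction to follow is `C[S@@:6]([CH2:1][CH3:3])=[N:7]S(=O)(=O)c1ccccc1Cl>>[CH2:3]=[CH2:1].C[S:6][NH:7]S(=O)(=O)c1ccccc1Cl`. In the reactant, S6 carries a methyl group, an ethyl chain joined through C1, and a double bond to N7. N7 in turn bears a sulfonyl group, whose benzene ring has a chlorine atom ortho to the sulfonyl sulfur. The ethyl chain ends in C3, and H3 is one of the three hydrogens on C3. Comparing the two sides of the reaction, H3-N7 forms, while H3-C3 and C1-S6 break. S6-N7 drops to a single bond, C3-C1 rises to a double bond, and C3 and C1 become the two carbons of the alkene. The methyl group stays on S6 and the sulfonyl group stays on N7. The step drawn here, read from left to right, is a syn elimination of a sulfilimine over five centres, the nitrogen taking the beta hydrogen, giving an alkene and a sulfenamide.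

The saddle point of this step and the minima on both sides were optimised at B3LYP-D3(BJ)/def2-SVP in the gas phase; each other level named below is a single point on those geometries. How high is the barrier at each level? What reaction energy belongs to each level? How large is the shift from the geometry's own level to each of the others?

Barriers are counted from the reactant at its lowest located minimum; unless something else is named they are given in electronic energy, in the gas phase, at B3LYP-D3(BJ)/def2-SVP. The step has a barrier in electronic energy above the reactant at its lowest located minimum at B3LYP-D3(BJ)/def2-SVP in the gas phase that comes to 25.0 kcal/mol. The first single-point level returns a barrier in electronic energy above the reactant at its lowest located minimum at B3LYP/6-31G(d)//B3LYP-D3(BJ)/def2-SVP in the gas phase that comes to 27.2 kcal/mol. The second single-point level returns a barrier in electronic energy above the reactant at its lowest located minimum at PBE0-D3(BJ)/def2-SVP//B3LYP-D3(BJ)/def2-SVP in the gas phase that comes to 26.9 kcal/mol.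

Now the energy of the two sides, with the products `C=C` and `CSNS(=O)(=O)c1ccccc1Cl` taken apart from each other. The geometry's own level assigns the step a reaction energy of 2.4 kcal/mol in electronic energy between the separate, relaxed molecules of the two sides at B3LYP-D3(BJ)/def2-SVP in the gas phase. The first single-point level assigns it a reaction energy of -1.6 kcal/mol in electronic energy between the separate, relaxed molecules of the two sides at B3LYP/6-31G(d)//B3LYP-D3(BJ)/def2-SVP in the gas phase. The second single-point level assigns it a reaction energy of 7.3 kcal/mol in electronic energy between the separate, relaxed molecules of the two sides at PBE0-D3(BJ)/def2-SVP//B3LYP-D3(BJ)/def2-SVP in the gas phase.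

What separates each single-point barrier from the barrier at the geometry's own level? For the first single-point level, in electronic energy in the gas phase, the change from B3LYP-D3(BJ)/def2-SVP to B3LYP/6-31G(d)//B3LYP-D3(BJ)/def2-SVP raises the barrier, counted from the reactant at its lowest located minimum, by 2.2 kcal/mol. For the second, in electronic energy in the gas phase, the change from B3LYP-D3(BJ)/def2-SVP to PBE0-D3(BJ)/def2-SVP//B3LYP-D3(BJ)/def2-SVP raises the barrier, counted from the reactant at its lowest located minimum, by 1.9 kcal/mol. Outside that comparison, ωB97M-V/def2-TZVP, which benchmarks usually find more accurate, gives this step a barrier of 35.6 kcal/mol and a reaction energy of +6.9 kcal/mol on the same geometries.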